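`c1ccc(-c2cccc([C:6]3=[CH:10][C:9](=[O:5])[C:8](=[O:7])[O:1]3)c2)nc1`

The bonds that must break are O1-C8 and C8-C9, and the reaction as drawn is `c1ccc(-c2cccc([C:6]3=[CH:10][C:9](=[O:5])[C:8](=[O:7])[O:1]3)c2)nc1>>c1ccc(-c2cccc([C:6]([CH:10]=[C:9]=[O:5])=[O:1])c2)nc1.[C-:8]#[O+:7]`.

As drawn, from left to right, this step is a loss of carbon monoxide from a furan-2,3-dione to an alpha-oxoketene.

On the left stands a single molecule, a five-membered ring whose atoms run O1, C6, C10, C9 and C8. C8 and C9 are neighbouring carbonyl carbons, C8 bearing O7 and C9 bearing O5, and C6 and C10 share the ring's carbon-carbon double bond. C6 carries a benzene ring, and the position meta to C6 on that benzene ring bears a pyridine ring, joined through the carbon next to its nitrogen. C10 carries one hydrogen. On the right stand two molecules. One is carbon monoxide, made up of C8 and O7 alone. The other is an open chain in which C6 is a ketone carbon and C9 is the ketene carbon bound to O5. O1-C8 breaks, which opens the ring at the oxygen, and C8-C9 breaks, which severs the link between C8 and the chain. No bond between atoms unconnected on the left forms on the right. O1-C6 rises to a double bond, C9-C10 rises to a double bond, and C10-C6 drops to a single bond. C8-O7, drawn double on the left, is drawn triple on the right, with a formal negative charge on C8 and a formal positive charge on O7.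

The class is one in which one molecule becomes two; for both reaction energies the reactant side's energy is taken off the product side's: a difference between the separate, relaxed molecules of the two sides; energies, geometries and harmonic frequencies alike come from B3LYP-D3(BJ)/def2-SVP, gas phase; 298.15 K, every species an ideal gas at 1 atm. A correction of -15.9 kcal/mol leads from this step's reaction energy of 22.4 kcal/mol in electronic energy to 6.5 kcal/mol in free energy. -13.2 kcal/mol is the entropy term by itself: splitting one molecule into two trades vibration for translation and rotation; the rest of the correction, -2.7 kcal/mol, is zero-point energy and thermal enthalpy. Taking every class together, over 8,144 computed steps in which one molecule becomes two, none larger than 24 non-hydrogen atoms, the median of the corrections is -15.1 kcal/mol and four in five fall between -17.1 kcal/mol and -13.3 kcal/mol; for a similar step of a class not counted here: take 15.1 kcal/mol off its electronic reaction energy; margin 2.0 kcal/mol. That margin comes from the steps counted, most of which lose a small molecule, and does not hold for every class: many steps that split a molecule take off about 18 kcal/mol. The 350 steps counted for this class have their median correction at -15.7 kcal/mol, and four in five of the corrections lie between -16.2 kcal/mol and -14.9 kcal/mol; the step told here stands inside that range. To estimate the reaction energy in free energy of a further step of this class, take 15.7 kcal/mol off its electronic reaction energy and allow 0.8 kcal/mol, that range's farthest reach from its median; neither margin says how accurate a reaction energy is at this level: each measures the spread of the correction. This step by the coarser rule: 7.3 kcal/mol, against 6.5 kcal/mol from the calculation, a gap of 0.8 kcal/mol, inside that rule's margin of 2.0 kcal/mol. With the class known, 22.4 kcal/mol less 15.7 kcal/mol comes to 6.7 kcal/mol, which leaves 0.2 kcal/mol to the computed 6.5 kcal/mol, inside the class's margin of 0.8 kcal/mol; the nearer estimate is the class's. On the same geometries the more reliable ωB97M-V/def2-TZVP gives this step an electronic reaction energy of +14.4 kcal/mol.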